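Bonds to account for in `CC(=O)N(C)c1ccccc1-[c:8]1[n:2][n:6][n:3](C)[n:5]1>>CC(=O)N(C)c1ccccc1[C:8]#[N+:5][N-:3]C.[N:2]#[N:6]`: C8-N2 and N3-N6 break, and no bond forms between atoms that start apart. Note to self on the reactant: it's a five-membered ring of one carbon and four nitrogens, going round as C8, N2, N6, N3, N5 and back to C8. Two ring atoms carry substituents, and both are reacting atoms: N3 has a methyl group and C8 has a benzene ring. That benzene ring has one more substituent, on the carbon right next to the one bonded to C8: an amide nitrogen bearing a methyl group and an acetyl group. N2 and N6 end up bonded only to each other and leave as a separate molecule of dinitrogen, with N6-N2 drawn as a triple bond. The five-membered ring is gone, and what's new in the other product is an open chain of C8, N5 and N3. Here C8-N5 is drawn as a triple bond, N5 bears a formal positive charge and N3 a formal negative charge.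

Of this reaction's class 35 reactions are computed by us and summarised on a card (the numbers of one class's reactions, counted together); each is, as drawn, a loss of dinitrogen from a 2-substituted tetrazole to a nitrile imine; without exception they start from a 2-methyl-5-phenyltetrazole with a group in the ortho position. A barrier counts from the minimum at the reactant end of the path; all energies are electronic, at ωB97M-V/def2-TZVP//B3LYP-D3(BJ)/def2-SVP in the gas phase. With 50.4 kcal/mol as their median, eight of ten of the card's barriers fall between 49.3 kcal/mol and 51.1 kcal/mol. As an estimate for a member left out, the median of the others has a mean absolute error of 0.6 kcal/mol; for 100% of the members it lies within two kcal/mol. Left out in its turn, this reaction is given 50.4 kcal/mol. This reaction's barrier from the calculation itself is 51.0 kcal/mol. The range of eight in ten of the card's barriers has this one at its upper edge, within 0.1 kcal/mol of that end. At 0.6 kcal/mol too low, the estimate's miss is about as large as the card's mean error of 0.6 kcal/mol. At the saddle point, in eight of ten of the card's reactions C8-N2 measures between 1.79 Å and 1.83 Å; the card's estimate is 1.81 Å, the calculated length 1.79 Å; in eight of ten of the card's reactions N3-N6 measures between 2.10 Å and 2.16 Å; the card's estimate is 2.13 Å, the calculated length 2.22 Å.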